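Look at the reactant, `CC(=O)c1ccc([C@H:5]2[CH:6]=[CH:8][CH:1]=[CH:4]2)cc1`, and read off what sits where. C5 is a ring carbon of a five-membered ring, and it carries two things outside that ring: the hydrogen H5 and a benzene ring that has an acetyl group at its opposite end. Its two ring neighbours are C6 and C4. Each of them is drawn with a double bond pointing away from C5, C6 to C8 and C4 to C1, while C8 and C1 are joined by a single bond.

Now look at the product, `CC(=O)c1ccc([C:5]2=[CH:6][CH:8]=[CH:1][CH2:4]2)cc1`. Where is H5? It stands on C4, the neighbour of C5. So H5-C5 breaks and H5-C4 forms, and the hydrogen has moved from one ring carbon to the adjacent one. What happens to the double bonds? C5-C6 rises to a double bond and C8-C1 rises to a double bond. C6-C8 drops to a single bond, and C1-C4 drops to a single bond. The carbon that bears the benzene ring is now part of the diene.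

You need a convention before you hear any energy, and here it is: unless something else is named, an energy here is an electronic energy at B3LYP-D3(BJ)/def2-SVP in the gas phase, and a barrier is counted from the reactant at its lowest located minimum. The saddle point and the minima on both sides were optimised at B3LYP-D3(BJ)/def2-SVP; each other level named below is a single point on those structures.

How high is the climb for this hydrogen shift, and what number does each level put on it? For this saddle point, the barrier in electronic energy above the reactant at its lowest located minimum in the gas phase, always with the saddle point and the minima on both sides as optimised at B3LYP-D3(BJ)/def2-SVP, comes to 22.8 kcal/mol at B3LYP-D3(BJ)/def2-SVP, 21.9 kcal/mol at B3LYP/def2-SVP and 24.0 kcal/mol at ωB97M-V/def2-TZVP.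

What does each level say about the two sides of the step? At the geometry's own level you get a reaction energy in electronic energy between the separate, relaxed molecules of the two sides at B3LYP-D3(BJ)/def2-SVP in the gas phase that comes to -7.9 kcal/mol. Next comes a reaction energy in electronic energy between the separate, relaxed molecules of the two sides at B3LYP/def2-SVP//B3LYP-D3(BJ)/def2-SVP in the gas phase that comes to -8.4 kcal/mol. The third level yields a reaction energy in electronic energy between the separate, relaxed molecules of the two sides at ωB97M-V/def2-TZVP//B3LYP-D3(BJ)/def2-SVP in the gas phase that comes to -5.1 kcal/mol.

Which way does each barrier differ from that of the geometry's own level, and by how much? Take the levels in the same order: in electronic energy in the gas phase, the change from B3LYP-D3(BJ)/def2-SVP to B3LYP/def2-SVP//B3LYP-D3(BJ)/def2-SVP moves the barrier, counted from the reactant at its lowest located minimum, by 0.9 kcal/mol, which counts as about the same. For the other one, in electronic energy in the gas phase, the change from B3LYP-D3(BJ)/def2-SVP to ωB97M-V/def2-TZVP//B3LYP-D3(BJ)/def2-SVP raises the barrier, counted from the reactant at its lowest located minimum, by 1.2 kcal/mol.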